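`CC[S@:8](=O)[O:1][CH2:4][C:7]#[C:6]c1ccccc1Cl`

The bond to be made is C6-S8 and the bond to be broken is C4-O1, in the reaction `CC[S@:8](=O)[O:1][CH2:4][C:7]#[C:6]c1ccccc1Cl>>CC[S:8](=O)(=[O:1])[C:6](c1ccccc1Cl)=[C:7]=[CH2:4]`. The step drawn here, read from left to right, is a [2,3] rearrangement of a propargyl sulfinate to an allenyl sulfone. The reactant `CC[S@:8](=O)[O:1][CH2:4][C:7]#[C:6]c1ccccc1Cl` carries an ethyl group on the sulfur S8, which is drawn as a stereocentre. S8 also holds an unlabelled oxygen through a double bond and O1 through a single bond. O1 links the sulfur to the methylene carbon C4, and C4 is bonded to C7 of the alkyne. C7 is joined by a triple bond to C6, and C6 bears a benzene ring with a chlorine on the ring carbon next to the point of attachment. The product `[CH2:4]=[C:7]=[C:6](c1ccccc1Cl)[S:8](=O)(=[O:1])CC` has S8 bonded to the ethyl group, to two oxygens through double bonds and to C6, and its drawing shows no stereocentre. C6 there holds S8 and the chlorinated ring, and the chain of C6, C7 and C4 is an allene ending in a methylene group. The new C6-S8 bond joins the sulfur to the alkyne carbon that carries the ring. The C4-O1 bond is lost from the methylene carbon. O1-S8 rises to a double bond, C7-C4 rises to a double bond, and C6-C7, drawn triple in the reactant, is drawn double in the product. At the saddle point the reacting atoms form a ring of five atoms: S8, O1, C4, C7 and C6. The barriers told here are electronic energies, all at B3LYP-D3(BJ)/def2-SVP; every barrier is taken from the reactant at its lowest located minimum; no structure was relaxed in a solvent model: each such model acts on the gas-phase geometries as they are. This step's barrier is 35.7 kcal/mol in the gas phase and 33.7 kcal/mol in a conductor-like polarizable continuum model of acetonitrile; that makes a shift of -2.0 kcal/mol. With 85 steps of this class counted, eight of ten shifts lie from -3.0 kcal/mol to -1.3 kcal/mol, around a median of -1.9 kcal/mol; this step, itself not counted, lies within that span. As for a further step of this class, the estimate of the barrier in the conductor-like model of acetonitrile is the value in the gas phase less 1.9 kcal/mol, plus or minus 1.1 kcal/mol, the farthest that the span runs from its median; such a margin leaves the continuum model's own error aside; more than half of the median shift is margin here (1.1 kcal/mol of 1.9 kcal/mol): the direction carries to a further step, the size much less so. Worked through for this step, 35.7 kcal/mol less 1.9 kcal/mol equals 33.8 kcal/mol, and the calculation in the conductor-like model of acetonitrile has 33.7 kcal/mol, so that 0.1 kcal/mol lies between the two, inside the margin; had nothing been taken off, 2.0 kcal/mol would lie between the two.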